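In `C[N:9](C)[CH:7](C)[N:4]=[C:2]=N>>[H]/N=[C:2](/[N:4]=[CH:7]/C)[N:9](C)C`, N9-C2 has to be made and C7-N9 has to be broken: what does that ask of the reacting atoms?

The steps classed with this one are steps that start from one molecule, taken from a public data set and computed anew; they share one pattern of bonds with it: a carbon-nitrogen bond forms, a carbon-nitrogen bond breaks, a carbon-nitrogen single bond becomes a double bond and a carbon-nitrogen double bond becomes a single bond. The sorting looks at the changing bonds and at which of them share an atom, at nothing beyond in the molecule; the members hold up to 10 non-hydrogen atoms.

Take the reactant atom by atom. It is one open-chain molecule. C7 is a saturated carbon, and it bears a hydrogen, a methyl group, the amine nitrogen N9 and the nitrogen N4. N9 carries two methyl groups besides its bond to C7. N4 is double-bonded to C2, and C2 is double-bonded in turn to a terminal nitrogen with one hydrogen on it, which leaves C2 with two nitrogens and no hydrogen.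

In this step the dimethylamino group passes from C7 to C2. C7-N9 breaks and N9-C2 forms as a new bond. N4-C2 drops to a single bond, and C7-N4 rises to a double bond. All four changing bonds lie among C2, N4, C7 and N9, and at the saddle point these reacting atoms form a ring of four atoms.

The product, `[H]/N=[C:2](/[N:4]=[CH:7]/C)[N:9](C)C`, is an open chain in which C2 bears three nitrogens, N9 among them, and C7 bears its double bond to N4.

Counted from the minimum at the reactant end of the path: electronic energies, gas phase, geometries from B3LYP-D3(BJ)/def2-SVP throughout. At B3LYP/def2-SVP this step's barrier is 41.5 kcal/mol, at B3LYP-D3(BJ)/def2-SVP 40.9 kcal/mol: a move by -0.6 kcal/mol. Over 116 steps of the class, computed alike, that change has a median of -0.7 kcal/mol; its middle eight tenths run from -2.3 kcal/mol to 0.0 kcal/mol: this step lies inside that span. A median move of -0.7 kcal/mol is less than the scatter around it: the allowance counts for more than the median; for a next step of this class computed alike, add the class's median to its barrier at B3LYP/def2-SVP and allow 1.6 kcal/mol either way for the barrier at B3LYP-D3(BJ)/def2-SVP: the sum lay that near in eight of ten or more of the steps counted. Taken as it is, this step's barrier at B3LYP/def2-SVP misses the one at B3LYP-D3(BJ)/def2-SVP by 0.6 kcal/mol; with the median added the sum reads 40.8 kcal/mol and misses by 0.1 kcal/mol: within the allowance. This step is one of the 116 steps counted.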